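The forecaster's first thought on seeing the two structures was of the ring they would have to close. The reaction as drawn is `CC(=O)/[CH:2]=[N+:7](\C)[CH2-:5].CNC(=O)[CH:1]=[CH2:6]>>CNC(=O)[C@@H:1]1[C@H:2](C(C)=O)[N:7](C)[CH2:5][CH2:6]1`. As drawn, from left to right, this step is a 1,3-dipolar cycloaddition of an azomethine ylide to an alkene. Partner A is `[CH2-:5]/[N+:7](C)=[CH:2]/C(C)=O`, which bears C2, C5 and N7, and partner B is `[CH2:6]=[CH:1]C(=O)NC`, which bears C1 and C6. The acetyl group stands on C2 and the methylcarbamoyl group on C1, while C5 and C6 are bare methylene ends. Two bonds form, C2-C1 and C5-C6. The product as drawn holds a five-membered ring containing one nitrogen.

What can be reasoned from the drawing alone? The forecaster reasoned that the acetyl group on C2 would delocalize the charge of the ylide and make it a little less reactive. The forecaster assumed that the amide carbonyl on C1 would make the alkene electron-poor, so the filled ylide orbital should donate into the empty alkene orbital. It reasoned that the largest orbital coefficients should sit on C5 and C6, so C5-C6 should be the more developed bond. C2-C1 was thought to stay longer because overlap between the two substituted carbons would be weaker. The forecaster judged that a strongly exothermic step with a good electronic match should have an early transition state with long forming bonds. The forecaster expected a barrier somewhat above that of an unstabilized ylide. The forecaster concluded with one figure for the barrier and one for each forming bond.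

Each of those claims needs its own number, and a sceptic starts with the energy. Unless something else is named, barriers are counted from the separated molecules and given in electronic energy, in the gas phase, at ωB97M-V/def2-TZVP//B3LYP-D3(BJ)/def2-SVP. What is at stake across the whole step? The calculation has a -63.5 kcal/mol reaction energy between the separate, relaxed molecules of the two sides, in electronic energy at ωB97M-V/def2-TZVP//B3LYP-D3(BJ)/def2-SVP in the gas phase. That settles where the path ends, and the height of the pass remains to be asked. The first count gives a 6.7 kcal/mol barrier above the complex of the two partners, in electronic energy at ωB97M-V/def2-TZVP//B3LYP-D3(BJ)/def2-SVP in the gas phase. The second count comes to a -3.4 kcal/mol barrier above the separated molecules, in electronic energy at ωB97M-V/def2-TZVP//B3LYP-D3(BJ)/def2-SVP in the gas phase. The blind forecast of 10.0 kcal/mol for the barrier in electronic energy above the separated molecules at ωB97M-V/def2-TZVP//B3LYP-D3(BJ)/def2-SVP in the gas phase was 13.4 kcal/mol too high. The minus sign means that the saddle point lies below the separated molecules, which first bind to a complex 10.1 kcal/mol below them.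

What does the saddle point ask of each partner? On reshaping, the electronic distortion energy of partner B at B3LYP-D3(BJ)/def2-SVP in the gas phase, 5.6 kcal/mol, is smaller than that of partner A, 8.4 kcal/mol. Against that cost stands an electronic interaction energy of -22.7 kcal/mol between the two distorted partners at the transition state at B3LYP-D3(BJ)/def2-SVP in the gas phase.

Energies leave the geometry open, and the geometry has to be checked bond by bond. Starting with the bond between the two bare ends, the optimised structure has a C5-C6 distance of 2.21 Å at the transition state. The forecast of 2.20 Å for C5-C6 was 0.01 Å too short, which counts as a hit. The bond between the two substituted carbons is the next thing to check, and here the structure has a C2-C1 distance of 2.58 Å. The forecast of 2.50 Å for C2-C1 was 0.08 Å too short, which counts as a hit. What distances must these two bonds finally reach? The yardstick comes from a C5-C6 distance of 1.55 Å at the product end of the path and a C2-C1 distance of 1.60 Å.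

A distance by itself says nothing about the electrons, so a second measure is needed. Bond orders are Wiberg bond orders in the IAO basis and charges are IAO charges, at B3LYP-D3(BJ)/def2-SVP. The saddle point carries C2-C1 with a bond order of 0.19 at the transition state and C5-C6 with a bond order of 0.36. Two other bonds belong to the account, C1-C6 with a bond order of 1.56 and C5-N7 with a bond order of 1.35, along with C2-N7, which like C1-C6 goes from double to single in the drawing. Does anything interrupt the passage from partners to ring? The path has a single stage. What share of the whole change has then been made at the saddle point? C2-C1 has made 19% of its change in bond order at the transition state, and C5-C6 has made 35% of its change in bond order. The two forming bonds have made 27% of their change in bond order on average, with a synchronicity of 0.70 at the transition state. That leaves the position of the saddle point along the path: the blind forecast that the transition state would be early holds: the transition state is early.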